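Which end of the alkyne bonds to which end of the dipole here, and how high is each barrier?

Let's begin with what is drawn. Take `C[N+:3](=[CH2:7])[N-:8]C(=O)C(F)(F)F`. N3 carries a methyl group and a formal positive charge, and it is double-bonded to the methylene carbon C7. Next to it stands N8, with the formal negative charge and a trifluoroacetyl group. In `c1csc([C:1]#[CH:2])c1` the thienyl ring sits on C1, and C2 is the terminal carbon, bearing a hydrogen.

C7 and N8 are the two ends of the dipole that must bond to the alkyne, and there are two ways to pair them. On the substituted carbon at nitrogen path, `C[N+:3](=[CH2:7])[N-:8]C(=O)C(F)(F)F.c1csc([C:1]#[CH:2])c1>>C[N:3]1[CH2:7][CH:2]=[C:1](c2cccs2)[N:8]1C(=O)C(F)(F)F`, C7-C2 forms and N8-C1 forms. On the substituted carbon at carbon path, `C[N+:3](=[CH2:7])[N-:8]C(=O)C(F)(F)F.c1csc([C:1]#[CH:2])c1>>C[N:3]1[CH2:7][C:1](c2cccs2)=[CH:2][N:8]1C(=O)C(F)(F)F`, C7-C1 forms and N8-C2 forms. In both, C7-N3 drops to a single bond and C1-C2 drops from a triple to a double bond. Either product is drawn with a five-membered ring.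

What could one foresee from the structures alone? The forecaster reasoned that the trifluoroacetyl group would make the whole dipole electron-poor. The forecaster reasoned that the dominant interaction would be the alkyne's occupied pi orbital with the dipole's empty orbital. That empty orbital was expected to have its largest coefficient on C7. The forecaster argued that the thienyl ring would polarize the alkyne. C2 should then be the more nucleophilic end, while C1 should be the carbon best able to carry developing positive character. The other pairing would leave electron deficiency on the unsubstituted terminal carbon with no stabilization. The forecaster expected that the path with the substituted carbon at nitrogen would have the lower barrier. The forecaster also guessed a size for the gap between the two barriers.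

For the energies from here on, unless the sentence names something else, read every energy as electronic energy at ωB97M-V/def2-TZVP on geometries from B3LYP-D3(BJ)/def2-SVP in the gas phase and every barrier as measured from the separated molecules. On the two barriers, the blind forecast that the substituted carbon at nitrogen path would have the lower barrier holds: the barrier in electronic energy above the separated molecules at ωB97M-V/def2-TZVP//B3LYP-D3(BJ)/def2-SVP in the gas phase on the substituted carbon at nitrogen path, 10.7 kcal/mol, is lower than that on the substituted carbon at carbon path, 13.0 kcal/mol. The blind forecast of 3.0 kcal/mol for the gap by which the substituted carbon at nitrogen path would lie below the other, both barriers taken in electronic energy above the separated molecules at ωB97M-V/def2-TZVP//B3LYP-D3(BJ)/def2-SVP in the gas phase, came out 0.7 kcal/mol too large, which counts as a hit.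

Now let's go to the transition states themselves. The charges are IAO charges and the bond orders are of Wiberg's kind, in the IAO basis, at B3LYP-D3(BJ)/def2-SVP. Look at the new bonds one path at a time. C7-C2 has made 43% of its change in bond order at the transition state of the substituted carbon at nitrogen path, and N8-C1 has made 6% of its change in bond order. At the transition state of the substituted carbon at nitrogen path, N8-C1 is less advanced than C7-C2.

Turn to the second pairing. C7-C1 has made 28% of its change in bond order at the transition state of the substituted carbon at carbon path, and N8-C2 has made 24% of its change in bond order. C7-C1 and N8-C2 are about equally far along at the transition state of the substituted carbon at carbon path. And where do these saddle points lie along the way? The transition state is early in both paths.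

Now put the two paths side by side. In the calculation, the substituted carbon at nitrogen path is favoured over the substituted carbon at carbon path, of the paths computed. Set against each other, the barrier in electronic energy above the separated molecules at ωB97M-V/def2-TZVP//B3LYP-D3(BJ)/def2-SVP in the gas phase of the substituted carbon at nitrogen path lies 2.3 kcal/mol below that of the substituted carbon at carbon path. With the energies taken from the level of the geometries, the barrier in electronic energy above the separated molecules at B3LYP-D3(BJ)/def2-SVP in the gas phase on the substituted carbon at carbon path, 6.9 kcal/mol, is higher than that on the substituted carbon at nitrogen path, 1.2 kcal/mol. The products come next: the reaction energy in electronic energy between the separate, relaxed molecules of the two sides at ωB97M-V/def2-TZVP//B3LYP-D3(BJ)/def2-SVP in the gas phase on the substituted carbon at carbon path, -59.4 kcal/mol, is lower than that on the substituted carbon at nitrogen path, -57.8 kcal/mol.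

What do the atoms look like at the two saddle points? On C7, the charge on C7 at the transition state of the substituted carbon at carbon path, -0.14 e, and that at the transition state of the substituted carbon at nitrogen path, -0.15 e, are about the same. On N8, the charge on N8 at the transition state of the substituted carbon at nitrogen path, -0.36 e, is more negative than that at the transition state of the substituted carbon at carbon path, -0.29 e.

Does the charge on N8 at the transition state go along with the barrier here?

In this pair the lower barrier in electronic energy above the separated molecules at ωB97M-V/def2-TZVP//B3LYP-D3(BJ)/def2-SVP in the gas phase goes with the more negative charge on N8 at the transition state.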